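The ring partner `CO[c:3]1[cH:9][cH:5]o[cH:2]1` carries a methoxy group on C3, and C2 stands next to that carbon; C2 and C5 are the two ring carbons bonded to the ring oxygen. With the aldehyde of the difluoromethyl member, the reaction as drawn is `CO[c:3]1[cH:9][cH:5]o[cH:2]1.FC(F)C[CH:7]=[O:1]>>CO[C:3]1=[CH:9][C@@H:5]2O[C@H:2]1[O:1][C@H:7]2CC(F)F`. Two bonds form, C5-C7 and C2-O1. C7-O1 drops to a single bond, and C9-C3 rises to a double bond. The fluoro member has `[O:1]=[CH:7]CF` as its aldehyde. The one change lies off the reacting atoms: C7 is joined to a methylene in both aldehydes, and that methylene carries a single fluorine in the fluoro member and a difluoromethyl group in the other.

The forecaster reasoned that the ring would donate into the empty orbital of the carbonyl, and it argued that a more electron-poor aldehyde would have a lower transition state. The forecaster mistakenly thought that two fluorines would pull harder than one here, so that the difluoromethyl member should have the more electrophilic carbonyl; in fact that member's fluorines stand a carbon further from the carbonyl and pull on it less than the single fluorine does in the fluoro member. The forecaster expected the difluoromethyl member to have the lower barrier, and it reasoned that the intervening methylene would keep the gap down. Unless something else is named, barriers are counted from the separated molecules and given in electronic energy, in the gas phase, at ωB97M-V/def2-TZVP//B3LYP-D3(BJ)/def2-SVP. The blind forecast that the difluoromethyl member would have the lower barrier does not hold: the barrier in electronic energy above the separated molecules at ωB97M-V/def2-TZVP//B3LYP-D3(BJ)/def2-SVP in the gas phase for the fluoro member, 20.9 kcal/mol, is lower than that for the difluoromethyl member, 22.5 kcal/mol. On the size of the gap, the blind forecast of 1.2 kcal/mol for the gap by which the difluoromethyl member would lie below the other, both barriers taken in electronic energy above the separated molecules at ωB97M-V/def2-TZVP//B3LYP-D3(BJ)/def2-SVP in the gas phase, came out 2.8 kcal/mol too large. In the calculation, the barrier in electronic energy above the separated molecules at ωB97M-V/def2-TZVP//B3LYP-D3(BJ)/def2-SVP in the gas phase of the difluoromethyl member lies 1.6 kcal/mol above that of the fluoro member.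

Each member reacts through an exo transition state, in which the reacting atoms form a ring of six atoms. By bond order is meant the Wiberg bond order in the IAO basis, by charge the IAO charge, at B3LYP-D3(BJ)/def2-SVP. The varied group stands on the atom next to C7. The next bond to ask about is C5-C7, and it is read against C2-O1 in each member. At the transition state of the difluoromethyl member, C2-O1 is less advanced than C5-C7. The other aldehyde gives this result: at the transition state of the fluoro member, C2-O1 is less advanced than C5-C7. Along the path, the transition state is central in both members. Looking at the two transition states side by side, the two members are about the same in the share of its change in bond order that C5-C7 has made, the share of its change in bond order that C2-O1 has made, the charge on C5, the charge on C2, the charge on C7 and the charge on O1, all at the transition state. The step ends at a product such as `COC1=C[C@@H]2O[C@H]1O[C@H]2CC(F)F`, and the reaction energy in electronic energy between the separate, relaxed molecules of the two sides at ωB97M-V/def2-TZVP//B3LYP-D3(BJ)/def2-SVP in the gas phase for the fluoro member, -7.5 kcal/mol, and that for the difluoromethyl member, -6.9 kcal/mol, are about the same. At the level used for the geometries, the barrier in electronic energy above the separated molecules at B3LYP-D3(BJ)/def2-SVP in the gas phase for the difluoromethyl member, 20.5 kcal/mol, is higher than that for the fluoro member, 18.1 kcal/mol.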